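On seeing the structures, the forecaster thought of a methyl group that changes its partner from a nitrogen to a carbon. The forecaster reasoned that such a group has neither a lone pair nor a pi system to support a bridging position, and it reasoned that the carbon would have to be nearly planar and bound to both termini at once. That arrangement was expected to be costly. The forecaster judged that the carbanion next to the nitrogen would give only limited help by pushing electron density toward it. The forecaster concluded that the barrier should be high even with an energy-releasing step. Both partial bonds to the bridging methyl were expected to be long and alike in length, with the forming one expected to be a little longer than the breaking one. From that likeness the forecaster inferred that the transition state would be central.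

What can be read off the drawing is the following. The reactant is `C[C:2](C)=[N:4][C:5](=[NH2+])[N:1]([CH2-:7])[CH3:9]`, drawn with a formal negative charge on the methylene carbon C7 and a formal positive charge on the terminal nitrogen attached to C5. The methyl carbon C9 is bonded to N1, and the chain N1, C5, N4, C2 links it to the imine carbon C2, which bears two further methyl groups. In the product `C[C:2](C)(/[N:4]=[C:5](/N)[N:1]=[CH2:7])[CH3:9]` no formal charges are drawn. C9-N1 breaks and C2-C9 forms, so C2 becomes a quaternary carbon with three methyl groups. C7-N1 rises to a double bond, C2-N4 drops to a single bond, C5-N4 rises to a double bond, and the bond from C5 to the terminal nitrogen drops to a single bond. The reacting atoms C9, N1, C5, N4 and C2 make up a ring of five atoms at the transition state.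

The geometry of the saddle point comes next. The calculation gives C9-N1 at 2.16 Å and C2-C9 at 2.53 Å at the transition state. A word on definitions is needed for what comes next: by bond order is meant the Wiberg bond order in the IAO basis, by charge the IAO charge, at B3LYP-D3(BJ)/def2-SVP on the data set's geometries. For the two bonds to the methyl carbon the calculation gives C9-N1 with a bond order of 0.38 at the transition state and C2-C9 with a bond order of 0.25. On the share of change of each: C9-N1 has made 61% of its change in bond order, and C2-C9 has made 25% of its change in bond order. At the transition state, C9-N1 is further along than C2-C9. On average the two forming and breaking bonds stand at 43% of their change in bond order at the transition state. In the framework around them the calculation finds C7-N1 with a bond order of 1.59, C2-N4 with a bond order of 1.48 and C5-N4 with a bond order of 1.33. The charges it assigns are -0.47 e on C9, -0.14 e on N1 and 0.19 e on C2.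

The question of the energies remains, and their convention is this: the level is B3LYP-D3/TZVP in the gas phase and the energies are given in electronic energy, unless something else is named; a barrier is counted from the reactant as the data set optimised it on its own. The saddle point and the energies, at B3LYP-D3/TZVP, come from the RGD1 data set, which assigned the saddle point to this reaction with a trained classifier and reports no path followed from it at a DFT level; ours, on the data set's geometries, are the bond orders and charges, at B3LYP-D3(BJ)/def2-SVP. The data set lists this step in the opposite direction: the side told here as the reactant is the one that it lists as the product, and the barrier told here is counted from the data set's own energies of the saddle point and of that side. For the methyl shift the calculation gives a barrier of 35.3 kcal/mol in electronic energy at B3LYP-D3/TZVP in the gas phase (above the reactant as the data set optimised it on its own). Between the two sides it gives a reaction energy in electronic energy at B3LYP-D3/TZVP in the gas phase (between the molecules of the two sides, each as the data set optimised it on its own) that comes to -36.6 kcal/mol. For the way back it gives a reverse barrier in electronic energy at B3LYP-D3/TZVP in the gas phase (above the product as the data set optimised it on its own) that comes to 71.9 kcal/mol.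

The verdicts can now be taken item by item. On the barrier: the blind forecast of 52.0 kcal/mol for the barrier in electronic energy at B3LYP-D3/TZVP in the gas phase (above the reactant as the data set optimised it on its own) lies 16.7 kcal/mol over the calculated value. On the breaking bond: the blind forecast of 2.10 Å for C9-N1 at the transition state is 0.06 Å shorter than the calculated value and counts as a hit. On the forming bond: the forecast of 2.20 Å for C2-C9 is 0.33 Å shorter than the calculated value. On the position of the transition state: the blind forecast that the transition state would be central holds: this is a central transition state.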